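In `C[S:2][O:3][CH2:1][C:4]#[C:9]c1cc(F)cc(F)c1`, a methyl group sits on the divalent sulfur S2, and S2 is bonded to O3. O3 is joined to the methylene carbon C1, which is attached to the alkyne carbon C4. The other alkyne carbon, C9, carries an aryl ring with a fluorine atom at each meta position. The product as drawn is `C[S@@:2](=[O:3])[C:9](c1cc(F)cc(F)c1)=[C:4]=[CH2:1]`. The step drawn here, read from left to right, is a [2,3]-sigmatropic rearrangement of a propargylic sulfenate to an allenyl sulfoxide. C1-O3 breaks and the new bond C9-S2 forms. At the saddle point the reacting atoms S2, O3, C1, C4 and C9 form a ring of five atoms. C4-C1 rises to a double bond, and O3-S2 rises to a double bond. C9-C4, a triple bond in the reactant, is a double bond in the product. S2 now bears the methyl group, O3 and C9, and it is a stereocentre as drawn. C9 bears the aryl ring and S2, and with C4 and the methylene end C1 it belongs to an allene. Geometries from B3LYP-D3(BJ)/def2-SVP; on them electronic energies in the gas phase, barriers from the reactant at its lowest located minimum. From M06-2X/def2-TZVP to ωB97M-V/def2-TZVP this step's barrier goes from 23.9 kcal/mol to 21.6 kcal/mol: by -2.3 kcal/mol. In its class 138 steps are computed alike, median move -1.9 kcal/mol; eight of ten moves range from -2.5 kcal/mol to -1.2 kcal/mol: this step lies inside that span. The barrier at ωB97M-V/def2-TZVP of a next step computed alike is estimated by its barrier at M06-2X/def2-TZVP with the class's median added, give or take 0.7 kcal/mol: for eight of ten or more of the counted steps the allowance was enough. Left as it stands, this step's 23.9 kcal/mol at M06-2X/def2-TZVP lies 2.3 kcal/mol from its barrier at ωB97M-V/def2-TZVP; the sum comes to 22.0 kcal/mol with the median, 0.4 kcal/mol away: within the allowance. The 138 steps counted include this step.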